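Look at what sits on the reacting atoms in `[H]/[N:1]=[CH:2]\N.C[CH2:3][CH:9](C)N>>C/[CH:3]=[C:9](/C)N.N[CH2:2][NH2:1]`: an amino group on C2, an amino group and a methyl group on C9, a methyl group on C3. What changes in this step is this: a carbon-hydrogen bond forms, a hydrogen-nitrogen bond forms, two carbon-hydrogen bonds break, a carbon-carbon single bond becomes a double bond and a carbon-nitrogen double bond becomes a single bond; the class of this step holds steps that start from two molecules, taken from a public data set and computed anew, that share one pattern of such changes with it. For the class it counts which bonds change and which of them share an atom, nothing else in the molecules; no member has more than 9 non-hydrogen atoms. What are you looking at? One molecule is formamidine: N1 carries one hydrogen and a double bond to C2, and C2 carries one hydrogen beside its amino group. The other is sec-butylamine, whose C9 carries H9 and whose neighbouring methylene carbon, C3, carries H3. Where do those two hydrogens go? H9 passes from C9 to C2: H9-C9 breaks and C2-H9 forms. H3 passes from C3 to N1: H3-C3 breaks and N1-H3 forms. What happens to the bonds between those pairs of atoms? C9-C3 rises to a double bond and C2-N1 drops to a single bond. At the saddle point the reacting atoms C2, H9, C9, C3, H3 and N1 form a ring of six atoms. And what is new in the products? One is an enamine, in which C9 now bears no hydrogen and C3 bears one; the other is methanediamine, in which C2 and N1 each bear two hydrogens. The geometries come from B3LYP-D3(BJ)/def2-SVP; the barriers, electronic energies in the gas phase, count from the separated molecules. This step's barrier is 54.1 kcal/mol at B3LYP/def2-SVP and 48.1 kcal/mol at B3LYP-D3(BJ)/def2-SVP: it moves by -6.0 kcal/mol. Its class, 54 steps computed alike, has a median of -5.8 kcal/mol for that change, with eight of ten from -6.6 kcal/mol to -4.8 kcal/mol: this step lies inside that span. Take the barrier at B3LYP/def2-SVP of a next step computed alike and add the median of its class; the barrier at B3LYP-D3(BJ)/def2-SVP should lie within 1.0 kcal/mol of that: in the class itself that held for eight of ten or more of the steps. If nothing is added, this step's barrier at B3LYP/def2-SVP is 6.0 kcal/mol off the one at B3LYP-D3(BJ)/def2-SVP; the sum with the median, 48.3 kcal/mol, is 0.2 kcal/mol off, within the allowance. The 54 steps counted include this step.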